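`CN(C)C(=O)[C@H:2]1[CH2:10][C@@H:6]2[CH:11]=[CH:8][C@H:3]1[CH:5]=[CH:9]2`

The bonds that have to break are C6-C10 and C3-C2, in the reaction `CN(C)C(=O)[C@H:2]1[CH2:10][C@@H:6]2[CH:11]=[CH:8][C@H:3]1[CH:5]=[CH:9]2>>CN(C)C(=O)[CH:2]=[CH2:10].[cH:6]1[cH:11][cH:8][cH:3][cH:5][cH:9]1`. As drawn, from left to right, this step is a retro-Diels-Alder loss of an alkene from a bicyclooctadiene to an arene. The reactant has two bridgehead carbons, C3 and C6, each carrying one hydrogen. Three two-carbon bridges link them: a saturated one, C2-C10, and two alkene bridges, C11-C8 and C5-C9, each drawn double. In the saturated bridge, C2 is bonded to C3 and carries one hydrogen and the dimethylamide group, attached through its carbonyl carbon. C10 is a methylene carbon bonded to C6. The bonds C6-C10 and C3-C2 are the only links between this bridge and the bridgeheads, and with both gone, C2 and C10 belong to a separate molecule, the alkene `[CH2:10]=[CH:2]C(=O)N(C)C`. In it, C2-C10 rises to a double bond, with C10 as the methylene end. The other product is benzene, `[cH:6]1[cH:11][cH:8][cH:3][cH:5][cH:9]1`, whose ring consists of C6, C11, C8, C3, C5 and C9. These six atoms form a six-membered ring in the reactant too. There, C6-C11, C6-C9, C8-C3 and C3-C5 are single bonds; each gains double-bond character in benzene. In the product ring, C3 and C6 each have two ring neighbours and one hydrogen. The energies are electronic, in the gas phase; by reaction energy is meant the difference between the separate, relaxed molecules of the two sides; the geometries come from B3LYP-D3(BJ)/def2-SVP and stay the same at both levels. At B3LYP-D3(BJ)/def2-SVP this step's reaction energy is -5.5 kcal/mol; at ωB97M-V/def2-TZVP it is -0.3 kcal/mol; that is a shift of +5.2 kcal/mol. Over 149 counted steps of this class, the shift has its median at +3.6 kcal/mol; +2.4 kcal/mol to +5.3 kcal/mol holds eight of ten; among those counted, this step lies inside that span. For a further step in this class, the class's rule gives its reaction energy at ωB97M-V/def2-TZVP as the one at B3LYP-D3(BJ)/def2-SVP plus 3.6 kcal/mol, with a margin of 1.7 kcal/mol, as far as that span reaches from the median; the margin tells how well the one level can stand in for the other in this class, not how accurate either is. Worked on this step, -5.5 kcal/mol plus 3.6 kcal/mol makes -1.9 kcal/mol; at ωB97M-V/def2-TZVP the calculation gives -0.3 kcal/mol, 1.6 kcal/mol away, inside the margin.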